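`O=S(=O)(c1ccccc1)[C:4]([CH:8]=[CH2:6])=[CH2:5].N#C[C:1]#[CH:3]`

The question is how high the barrier of this step is, and which numbers can carry that name for a single saddle point. The phenylsulfonyl group sits on C4, an inner carbon of the diene, which also carries the methylene end C5 and is joined through C8 to the other methylene end C6. The cyano group sits on C1 of the alkyne, and C3 at the other end bears a hydrogen. The step is `O=S(=O)(c1ccccc1)[C:4]([CH:8]=[CH2:6])=[CH2:5].N#C[C:1]#[CH:3]>>N#C[C:1]1=[CH:3][CH2:5][C:4](S(=O)(=O)c2ccccc2)=[CH:8][CH2:6]1`. The step drawn here, read from left to right, is a Diels-Alder reaction with an alkyne as the dienophile. Bonds C6-C1 and C5-C3 form, and the product holds a six-membered ring. C4-C5 and C6-C8 drop to single bonds, C1-C3 drops from a triple to a double bond, and C8-C4 rises to a double bond.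

The forecaster reasoned that the sulfonyl group made the diene a poorer partner for the cyano-bearing alkyne. It reasoned that an alkyne dienophile would give a higher barrier than an alkene, and that the sulfonyl group would add to it. The forecaster expected an exothermic reaction because two pi bonds gave way to two new sigma bonds. It reasoned that an alkyne would release more energy than an alkene.

For the height of the climb, unless the sentence names something else, read every energy as electronic energy at ωB97M-V/def2-TZVP on geometries from B3LYP-D3(BJ)/def2-SVP in the gas phase and every barrier as measured from the separated molecules. The calculation gives a 16.3 kcal/mol barrier at ωB97M-V/def2-TZVP//B3LYP-D3(BJ)/def2-SVP in the gas phase, in electronic energy, above the separated molecules. As to that bare electronic figure, the blind forecast of 23.0 kcal/mol for the barrier in electronic energy above the separated molecules at ωB97M-V/def2-TZVP//B3LYP-D3(BJ)/def2-SVP in the gas phase turned out 6.7 kcal/mol too high.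

The same saddle point can be quoted in other kinds of energy. The first correction brings a 17.1 kcal/mol barrier at ωB97M-V/def2-TZVP//B3LYP-D3(BJ)/def2-SVP in the gas phase, in electronic energy with zero-point energy, above the separated molecules. Enthalpy then yields a 16.5 kcal/mol barrier at ωB97M-V/def2-TZVP//B3LYP-D3(BJ)/def2-SVP in the gas phase, in enthalpy, above the separated molecules.

The quantity that sets the rate constant is the gap between the saddle point and the starting molecules in their standard state, once thermal and entropy terms are counted. Its plainest form is a 28.4 kcal/mol barrier at ωB97M-V/def2-TZVP//B3LYP-D3(BJ)/def2-SVP in the gas phase, in free energy (harmonic, 1 atm), above the separated molecules. Treating the low modes after Grimme leads to a 29.1 kcal/mol barrier at ωB97M-V/def2-TZVP//B3LYP-D3(BJ)/def2-SVP in the gas phase, in free energy (low modes after Grimme, 1 atm), above the separated molecules. With the modes kept harmonic and the standard state changed, the calculation reports a 26.5 kcal/mol barrier at ωB97M-V/def2-TZVP//B3LYP-D3(BJ)/def2-SVP in the gas phase, in free energy (harmonic, 1 M), above the separated molecules. Applying both treatments leads to a 27.2 kcal/mol barrier at ωB97M-V/def2-TZVP//B3LYP-D3(BJ)/def2-SVP in the gas phase, in free energy (low modes after Grimme, 1 M), above the separated molecules.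

The path ends with a -66.1 kcal/mol reaction energy at B3LYP-D3(BJ)/def2-SVP in the gas phase, in electronic energy, between the minima at the two ends of the path. The same minima give a -67.0 kcal/mol reaction energy at ωB97M-V/def2-TZVP//B3LYP-D3(BJ)/def2-SVP in the gas phase, in electronic energy, between the minima at the two ends of the path. The step comes with a -72.1 kcal/mol reaction energy at ωB97M-V/def2-TZVP//B3LYP-D3(BJ)/def2-SVP in the gas phase, in electronic energy, between the separate, relaxed molecules of the two sides. The blind forecast of -50.0 kcal/mol for the reaction energy in electronic energy between the separate, relaxed molecules of the two sides at ωB97M-V/def2-TZVP//B3LYP-D3(BJ)/def2-SVP in the gas phase turned out 22.1 kcal/mol too high.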